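Which bonds do I have to make and break in `c1coc([N+:1]#[C-:11])n1.CO[c:5]1[n:9][n:4][c:8](OC)[n:2][n:3]1>>CO[C@@:5]12[C:11](=[N:1]c3ncco3)[C@@:8](OC)([N:4]=[N:9]1)[N:2]=[N:3]2`? C11-C5 forms. C11-C8 forms. Both new bonds meet at C11, the terminal carbon of the isocyanide. No bond breaks as drawn. The step drawn here, read from left to right, is a [4+1] cycloaddition of an isocyanide to a 1,2,4,5-tetrazine.

I read on around the six-membered ring of the tetrazine. C5 and C8 stand opposite each other, each with its methoxy group. C11 bridges them in the product. N3-N2 rises to a double bond. N4-N9 rises to a double bond. C5-N3, C5-N9, N2-C8 and C8-N4 each drop to a single bond. C11-N1 is a double bond in the product, and N1 stays on the five-membered ring.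

I take the saddle point and the minima on both sides as optimised at B3LYP-D3(BJ)/def2-SVP. Every other level is a single point on those geometries. So I have three questions. How high is the barrier? What energy lies between the two sides? How far does each other level shift the barrier?

The level is B3LYP-D3(BJ)/def2-SVP in the gas phase, the energies are given in electronic energy and a barrier is counted from the separated molecules, unless something else is named. The calculation finds a 17.5 kcal/mol barrier at B3LYP-D3(BJ)/def2-SVP in the gas phase, in electronic energy, above the separated molecules. For the whole step it shows a reaction energy of 0.0 kcal/mol at B3LYP-D3(BJ)/def2-SVP in the gas phase, in electronic energy, between the separate, relaxed molecules of the two sides.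

Now I change the basis set alone. This single point yields a 21.0 kcal/mol barrier at B3LYP-D3(BJ)/def2-TZVP//B3LYP-D3(BJ)/def2-SVP in the gas phase, in electronic energy, above the separated molecules. The step itself carries a reaction energy of 4.5 kcal/mol at B3LYP-D3(BJ)/def2-TZVP//B3LYP-D3(BJ)/def2-SVP in the gas phase, in electronic energy, between the separate, relaxed molecules of the two sides. With B3LYP-D3(BJ)/def2-SVP as the reference, B3LYP-D3(BJ)/def2-TZVP//B3LYP-D3(BJ)/def2-SVP gives a barrier, counted from the separated molecules, that is 3.5 kcal/mol higher, in electronic energy in the gas phase.

I go back to the original basis set and change the functional alone. Here the saddle point comes out with a 19.9 kcal/mol barrier at ωB97X-D/def2-SVP//B3LYP-D3(BJ)/def2-SVP in the gas phase, in electronic energy, above the separated molecules. The step carries a reaction energy of -2.5 kcal/mol at ωB97X-D/def2-SVP//B3LYP-D3(BJ)/def2-SVP in the gas phase, in electronic energy, between the separate, relaxed molecules of the two sides. With B3LYP-D3(BJ)/def2-SVP as the reference, ωB97X-D/def2-SVP//B3LYP-D3(BJ)/def2-SVP gives a barrier, counted from the separated molecules, that is 2.4 kcal/mol higher, in electronic energy in the gas phase.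

Two levels remain, each with the basis set of the earlier single point. I take the first of them now. Its single point yields a 22.9 kcal/mol barrier at M06-2X/def2-TZVP//B3LYP-D3(BJ)/def2-SVP in the gas phase, in electronic energy, above the separated molecules. For the step I read a reaction energy of 3.8 kcal/mol at M06-2X/def2-TZVP//B3LYP-D3(BJ)/def2-SVP in the gas phase, in electronic energy, between the separate, relaxed molecules of the two sides. With B3LYP-D3(BJ)/def2-SVP as the reference, M06-2X/def2-TZVP//B3LYP-D3(BJ)/def2-SVP gives a barrier, counted from the separated molecules, that is 5.4 kcal/mol higher, in electronic energy in the gas phase.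

One is left. The saddle point now comes out with a 21.9 kcal/mol barrier at ωB97M-V/def2-TZVP//B3LYP-D3(BJ)/def2-SVP in the gas phase, in electronic energy, above the separated molecules. The step carries a reaction energy of -0.8 kcal/mol at ωB97M-V/def2-TZVP//B3LYP-D3(BJ)/def2-SVP in the gas phase, in electronic energy, between the separate, relaxed molecules of the two sides. With B3LYP-D3(BJ)/def2-SVP as the reference, ωB97M-V/def2-TZVP//B3LYP-D3(BJ)/def2-SVP gives a barrier, counted from the separated molecules, that is 4.4 kcal/mol higher, in electronic energy in the gas phase.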